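`C[C@H:9]1[CH:2]=[C:1](c2ccc([N+](=O)[O-])cc2)[CH2:8][S:3]1(=O)=O>>C/[CH:9]=[CH:2]\[C:1](c1ccc([N+](=O)[O-])cc1)=[CH2:8].O=[S:3]=O`

`C[C@H:9]1[CH:2]=[C:1](F)[CH2:8][S:3]1(=O)=O>>C/[CH:9]=[CH:2]\[C:1](F)=[CH2:8].O=[S:3]=O`

The two reactions shown share their class: either one, taken from left to right as drawn, is a cheletropic loss of sulfur dioxide from a 3-sulfolene to a diene.

The single change between the two structures is the group on C1: the 4-nitrophenyl member carries a 4-nitrophenyl group there, the fluoro member a fluorine atom. The left-hand side of each reaction is one molecule, a ring of one sulfur atom and four carbon atoms, with two oxygen atoms on the sulfur and a methyl group on one ring carbon. In the ring, S3 is bonded to C8 and C9, C9 to C2, C2 to C1, and C1 to C8, and C2-C1 is the double bond. The right-hand side is two separate molecules: sulfur dioxide, which holds S3, and an open-chain diene, whose carbon chain runs C9, C2, C1, C8. Two bonds break, C9-S3 and C8-S3, and the ring is gone. The right-hand side has C9-C2 and C1-C8 as double bonds, both single on the left-hand side, and C2-C1 as a single bond. On each side the changed group sits on C1, itself an atom of C2-C1 and C1-C8. C8, next to C1, is an atom of the broken C8-S3. S3 and C9 stand further off.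

Lower means further towards the negative; at 1.0 kcal/mol or less apart, two reaction energies are too close to call; neither the kind of energy nor the level changes: each number is an electronic reaction energy at B3LYP-D3(BJ)/def2-SVP; the structures of reactants and products were optimised once, in the gas phase, and both media use them; right-hand side less left-hand side, taken between the separate, relaxed molecules of the two sides: that is either member's reaction energy. For the reaction energy in the gas phase the calculation returns 11.3 kcal/mol for the 4-nitrophenyl member and 5.5 kcal/mol for the fluoro member; the fluoro member's reaction energy is the lower of the two, by 5.8 kcal/mol. The reaction energies in a conductor-like polarizable continuum model of acetonitrile are 15.9 kcal/mol (the 4-nitrophenyl member) and 8.3 kcal/mol (the fluoro member); the two differ by 7.6 kcal/mol, with the fluoro member the lower. Subtracting the 4-nitrophenyl member's reaction energy from the fluoro member's gives the energy of a formal exchange: the fluoro member's reaction forwards, the 4-nitrophenyl member's backwards. Between the gas phase and the conductor-like model of acetonitrile the shifts in reaction energy are +4.6 kcal/mol for the 4-nitrophenyl member, +2.8 kcal/mol for the fluoro member; with its sign, the difference is -5.8 kcal/mol before and -7.6 kcal/mol after the change, 1.8 kcal/mol apart. For this class the count runs over 365 pairs, which draw on 285 reactions: the median shift of a reaction energy is 3.2 kcal/mol in size, the median change of a difference 0.5 kcal/mol; eight in ten differences change by 0.9 kcal/mol or less; for the 269 pairs that can be ranked in the gas phase, the ranking in the conductor-like model of acetonitrile is the same in 258, reversed in none and too close to call in 11; that count includes this pair. In the case of one more pair from this class, the difference in the conductor-like model of acetonitrile can be put equal to the one in the gas phase, a rule that is off by 0.9 kcal/mol or less eight times out of ten; the lower member stays the lower in 258 of 269 pairs that can be ranked; for a single reaction energy the median shift is 3.2 kcal/mol, two times the difference's 0.5 kcal/mol or more; the accuracy of the continuum model is not what these counts test. The rule, applied to this pair, misses by 1.8 kcal/mol, outside the 0.9 kcal/mol allowed; in the gas phase as in the conductor-like model of acetonitrile, the lower reaction energy belongs to the fluoro member.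

How often such an estimate holds was counted on some computed cases of the class; for further cases it may hold less often.

On the same geometries the more reliable ωB97M-V/def2-TZVP gives gas-phase reaction energies of +19.4 kcal/mol for the 4-nitrophenyl member and +15.7 kcal/mol for the fluoro member.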